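In `C[S:6]CC(C)=O`, sulfur S6 carries a methyl group and a methylene group whose other neighbour is a carbonyl carbon. In `C[CH:3](C)[Br:7]`, C3 carries two methyl groups, one hydrogen and Br7. As drawn, the reaction is `CC(=O)C[S:6]C.C[CH:3](C)[Br:7]>>CC(=O)C[S@+:6](C)[CH:3](C)C.[Br-:7]`. The new S6-C3 bond forms and the C3-Br7 bond breaks, which leaves a positive charge on S6 and a free bromide ion.

As drawn, from left to right, this step is a bimolecular alkylation of a sulfide by an alkyl halide to a sulfonium salt.

The forecaster pictured S6 attacking C3 from the side opposite Br7. It expected the two methyl groups on C3 to make this attack harder than at a methyl or primary halide. The forecaster reasoned that the carbonyl group would pull electron density from sulfur and leave its lone pair less available. It expected bromide to be a good leaving group and the polar continuum to ease the developing charge separation. It concluded that a moderately good sulfur nucleophile would meet a demanding secondary carbon. For the reaction energy, the forecaster reasoned that two ions would arise from neutral molecules and that the continuum would capture much of their stabilization. It thought that the secondary alkyl group and the nearby carbonyl would keep the new S6-C3 bond from repaying the loss of the C3-Br7 bond and the cost of charge separation. It expected the step to be uphill in electronic energy.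

One saddle point can be quoted as several different barriers, all of them correct. The convention comes first: barriers are counted from the separated molecules; unless something else is named they are given in electronic energy, in a conductor-like polarizable continuum model of acetonitrile, at ωB97M-V/def2-TZVP//B3LYP-D3(BJ)/ma-def2-SVP (with p functions on hydrogen); the geometries were optimised in that medium too. For the attack on C3, the calculation finds a barrier of 20.3 kcal/mol in electronic energy above the separated molecules at ωB97M-V/def2-TZVP//B3LYP-D3(BJ)/ma-def2-SVP (with p functions on hydrogen) in a conductor-like polarizable continuum model of acetonitrile. The blind forecast of 27.0 kcal/mol for the barrier in electronic energy above the separated molecules at ωB97M-V/def2-TZVP//B3LYP-D3(BJ)/ma-def2-SVP (with p functions on hydrogen) in a conductor-like polarizable continuum model of acetonitrile came out 6.7 kcal/mol too high.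

A second starting point is the complex that the two partners form. From there the climb comes out as a barrier of 23.1 kcal/mol in electronic energy above the complex of the two partners at ωB97M-V/def2-TZVP//B3LYP-D3(BJ)/ma-def2-SVP (with p functions on hydrogen) in a conductor-like polarizable continuum model of acetonitrile. The distance between the two zeros can also be read on the structures' own level. Counted from the complex of the two partners the barrier in electronic energy at B3LYP-D3(BJ)/ma-def2-SVP (with p functions on hydrogen) in a conductor-like polarizable continuum model of acetonitrile is 3.7 kcal/mol higher than counted from the separated molecules. One caution: in a basis of this size each partner borrows the other's basis functions once the two are close, which lowers the complex and the transition state by a few kcal/mol against the separated molecules (basis-set superposition).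

The next thing to vary is the level, with every structure left in place. With the saddle point and the minima on both sides kept as optimised at B3LYP-D3(BJ)/ma-def2-SVP (with p functions on hydrogen), the barrier in electronic energy above the separated molecules in a conductor-like polarizable continuum model of acetonitrile comes to 13.1 kcal/mol at B3LYP-D3(BJ)/ma-def2-SVP (with p functions on hydrogen), 14.1 kcal/mol at B3LYP-D3(BJ)/def2-TZVP, 18.1 kcal/mol at PBE0-D3(BJ)/def2-TZVP, 20.4 kcal/mol at ωB97X-D/def2-TZVP and 20.3 kcal/mol at ωB97M-V/def2-TZVP.

Three shifts close this survey of the barrier. For the first of them, going from the gas phase to a conductor-like polarizable continuum model of dichloromethane at B3LYP-D3(BJ)/ma-def2-SVP (with p functions on hydrogen), both on the geometries optimised in a conductor-like polarizable continuum model of acetonitrile, in electronic energy, lowers the barrier, counted from the separated molecules, by 10.4 kcal/mol. Next, going from the gas phase to a conductor-like polarizable continuum model of acetonitrile at B3LYP-D3(BJ)/ma-def2-SVP (with p functions on hydrogen), both on the geometries optimised in a conductor-like polarizable continuum model of acetonitrile, in electronic energy, lowers the barrier, counted from the separated molecules, by 11.8 kcal/mol. For the third, going from the gas phase to a conductor-like polarizable continuum model of water at B3LYP-D3(BJ)/ma-def2-SVP (with p functions on hydrogen), both on the geometries optimised in a conductor-like polarizable continuum model of acetonitrile, in electronic energy, lowers the barrier, counted from the separated molecules, by 12.1 kcal/mol.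

The step leads to the sulfonium cation and bromide. The path closes with a -4.7 kcal/mol reaction energy in electronic energy between the minima at the two ends of the path at ωB97M-V/def2-TZVP//B3LYP-D3(BJ)/ma-def2-SVP (with p functions on hydrogen) in a conductor-like polarizable continuum model of acetonitrile. The same two minima show a -5.1 kcal/mol reaction energy in electronic energy between the minima at the two ends of the path at B3LYP-D3(BJ)/ma-def2-SVP (with p functions on hydrogen) in a conductor-like polarizable continuum model of acetonitrile. The separated species come to a -3.4 kcal/mol reaction energy in electronic energy between the separate, relaxed molecules of the two sides at ωB97M-V/def2-TZVP//B3LYP-D3(BJ)/ma-def2-SVP (with p functions on hydrogen) in a conductor-like polarizable continuum model of acetonitrile. The blind forecast of 4.0 kcal/mol for the reaction energy in electronic energy between the separate, relaxed molecules of the two sides at ωB97M-V/def2-TZVP//B3LYP-D3(BJ)/ma-def2-SVP (with p functions on hydrogen) in a conductor-like polarizable continuum model of acetonitrile came out 7.4 kcal/mol too high.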